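The groups come straight off the drawing: `FC(F)(F)[C:4]([CH:6]=[CH2:7])=[CH2:9].N#CCOC(=O)[CH:8]=[CH2:3]>>N#CCOC(=O)[C@H:8]1[CH2:9][C:4](C(F)(F)F)=[CH:6][CH2:7][CH2:3]1`. The trifluoromethyl group sits on C4, an inner carbon of the diene, whose four carbons run C9, C4, C6, C7. C9 and C6 stand next to that group on either side. C6 carries one hydrogen, and C7 and C9 are the two methylene ends, with no substituent on either. The second molecule is cyanomethyl acrylate. Its reacting double bond is C3-C8: C3 is a methylene end, and C8 carries one hydrogen and the ester group, whose oxygen leads through a methylene carbon to the cyano group. Of the four carbons about to be joined, C8 is the one with a substituent. In one step, two carbon-carbon bonds form. C7-C3 forms between a diene end and the methylene end of the acrylate, and C9-C8 forms between the other diene end and the carbon with the ester group. In the diene, C7-C6 drops to a single bond, C4-C9 drops to a single bond and C6-C4 rises to a double bond; in the acrylate, C3-C8 drops to a single bond. The product has a new ring of six carbons. C4 now bears the trifluoromethyl group on the ring's one double bond, and C8 has become a stereocentre with the ester group on it. We have computed 32 reactions of this reaction's class ourselves and counted them into a card (the numbers of one class's reactions, counted together); as drawn, each of them is a Diels-Alder reaction; they all pair itaconic anhydride with a 1-substituted or 2-substituted open-chain diene, or a monosubstituted or 1,1-disubstituted alkene with a 2-substituted one; for each the path counted is the one that puts the dienophile's carbonyl group on its double bond endo (under the diene, towards its two inner carbons) and places the carbon that bears it 1,3 to the diene's substituted carbon on the new ring. A barrier counts from the separated molecules; all energies are electronic, at ωB97M-V/def2-TZVP//B3LYP-D3(BJ)/def2-SVP in the gas phase. Half of the card's barriers lie under 17.0 kcal/mol, half over it; the middle eight tenths reach from 14.7 kcal/mol to 19.2 kcal/mol. On its own members, one left out at a time, the card's estimate errs by 1.8 kcal/mol on the mean and stays within two kcal/mol for 59% of them. The estimate for this reaction is 17.3 kcal/mol: the median of the members beside it. Calculated, this reaction's barrier is 13.5 kcal/mol. The range of eight in ten of the card's barriers has this one under its lower end. At 3.8 kcal/mol too high, the estimate's miss is larger than the card's mean error of 1.8 kcal/mol. The card tells the two forming bonds by their length: in each of its reactions the shorter one and the longer one; at the saddle point, the shorter forming bond (C7-C3 here): between 2.03 Å and 2.13 Å in eight of ten of the card's reactions, 2.09 Å by the card's estimate, 2.15 Å in the calculation; the longer forming bond (C9-C8 here): between 2.41 Å and 2.57 Å in eight of ten of the card's reactions, 2.48 Å by the card's estimate, 2.42 Å in the calculation.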